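Start with what the forecaster could see, and what it could not. It had the two drawn structures, the list of bonds that change, and the method; it had no energy, no distance and no bond order. You are in the same position for the next few minutes, so look at the drawing with me.

The reactant is `[H]/N=[C:6](/[C:1](=O)O)[C:5](N)=[CH2:2]`. The carboxyl carbon C1 sits on the imine carbon C6. Next to C6 comes C5, which carries the amino group, and C5 is joined by a double bond to the methylene end C2. The product is `N=[C:6]=[C:5](N)[CH2:2][C:1](=O)O`. What has happened? The carboxyl group has moved from one end of the three-carbon chain to the other. C1-C6 breaks and C2-C1 forms. In the drawing C2-C5 drops to a single bond and C5-C6 rises to a double bond, so C6 now has a double bond on each side. The reacting atoms C1, C6, C5 and C2 make up a ring of four atoms at the transition state.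

How did the forecaster reason from there? The forecaster pictured the carboxyl carbon bridging both ends of the chain on its way across. It reasoned that a thermal shift of a carbon group of this kind should be intrinsically difficult. In the forecaster's mistaken view the carboxyl carbon would have no suitable low-lying orbital to take part in a three-centre arrangement; in fact the carbonyl π* is such an orbital. It thought that the amino group and the imine nitrogen might ease the bridging somewhat. The forecaster expected the cumulated product to lie above the reactant in energy, and it expected a costly barrier on that ground. The forecaster argued that such a step should have a late transition state. It expected stretched distances to both ends of the chain, and it expected the forming bond to be the shorter of the two.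

Now to the calculation, geometry before energy. Where does C1 stand at the start? The optimised reactant has a C1-C6 distance of 1.52 Å at the reactant end of the path. At the saddle point the same bond shows a C1-C6 distance of 1.74 Å at the transition state. For this breaking bond, the forecast of 2.28 Å for C1-C6 is 0.54 Å longer than the calculated value. And the other end of the chain? There the optimised saddle point has a C2-C1 distance of 1.74 Å, on the way to a C2-C1 distance of 1.51 Å at the product end of the path. The blind forecast of 2.05 Å for C2-C1 at the transition state is 0.31 Å longer than the calculated value.

You also want to know that this point is a true saddle point. The frequency analysis yields a single imaginary frequency of 917i cm-1. Which of the two bonds moves in that mode? Both of them: of the stretching of the two forming and breaking bonds in the imaginary mode, C1-C6 makes up 55%.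

How high is the climb? A word on conventions comes before any energy: energies are given in electronic energy at M06-2X/def2-TZVP//B3LYP-D3(BJ)/def2-SVP in the gas phase, unless something else is named, and a barrier is counted from the minimum at the reactant end of the path. The reaction itself comes out with a reaction energy of 10.8 kcal/mol in electronic energy between the minima at the two ends of the path at M06-2X/def2-TZVP//B3LYP-D3(BJ)/def2-SVP in the gas phase. For the shift of the carboxyl group the calculation finds a 75.4 kcal/mol barrier in electronic energy above the minimum at the reactant end of the path at M06-2X/def2-TZVP//B3LYP-D3(BJ)/def2-SVP in the gas phase. On that height, the blind forecast of 44.0 kcal/mol for the barrier in electronic energy above the minimum at the reactant end of the path at M06-2X/def2-TZVP//B3LYP-D3(BJ)/def2-SVP in the gas phase lies 31.4 kcal/mol under the calculated value.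

What remains is the look of the transition state, and for that you need bond orders. A note on what they mean here: the bond orders are of Wiberg's kind, in the IAO basis and the charges are IAO charges, at B3LYP-D3(BJ)/def2-SVP. The two bonds to the carboxyl carbon appear as C2-C1 with a bond order of 0.66 at the transition state and C1-C6 with a bond order of 0.62. How far has each of them come? For the new bond, C2-C1 has covered 69% of the way to its product bond order. For the old one, C1-C6 has covered 33% of the way to its product bond order. The chain underneath has C2-C5 with a bond order of 1.11 and C5-C6 with a bond order of 1.03. Put the two bonds to C1 on one scale: on average the two forming and breaking bonds stand at 51% of their change in bond order. As for the place of the saddle point along the path, the blind forecast that the transition state would be late does not hold: the transition state is central.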